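In the reaction `Fc1c(F)c(F)c([C@@H:6]2[CH2:1][C:5](C(F)(F)F)=[N:2]2)c(F)c1F>>Fc1c(F)c(F)c(/[CH:6]=[N:2]/[C:5](C(F)(F)F)=[CH2:1])c(F)c1F`, a pentafluorophenyl group and one hydrogen sit on C6, and a trifluoromethyl group sits on C5. C1 is a methylene carbon joined to both C5 and C6. N2 carries no substituent; it is doubly bonded to C5 and singly bonded to C6. Every free position of the aryl ring bears fluorine, including the two ortho positions next to the carbon attached to C6. The ring of the reactant has four members, three carbons and one nitrogen, and it holds one double bond. C5 and C6 flank N2 in this ring, and C1 stands opposite N2. C6 is the one stereocentre of the reactant.

The ring opens where C1-C6 breaks, and no new connection between atoms is made. In the same step, N2-C6 rises to a double bond, C1-C5 rises to a double bond, and C5-N2 drops to a single bond. The product is an open-chain isomer of the reactant, with a terminal methylene end at C1 and an (E) double bond at C6, which has lost its stereocentre.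

For this reaction's class there is a card (a summary in numbers, counted over reactions of one class), made from 32 reactions that we computed ourselves; as drawn, each is a four-electron ring opening of a 1-azetine; without exception they start from a 1-azetine with a methoxy, phenyl or trifluoromethyl group at position 2 and an aryl or hetaryl group at position 4; of each the card counts the path that forms the new carbon-nitrogen double bond in the (E) form. Electronic energies throughout, at ωB97M-V/def2-TZVP//B3LYP-D3(BJ)/def2-SVP in the gas phase; barriers are measured from the minimum at the reactant end of the path. Half of the card's barriers lie under 31.5 kcal/mol, half over it; the middle eight tenths reach from 30.4 kcal/mol to 34.4 kcal/mol. Tried on its own members, each left out in turn, the median of the others misses the calculated barrier by 1.6 kcal/mol on the mean; 69% of these estimates lie within two kcal/mol. For this reaction, left out of the count, the card says 31.4 kcal/mol. For this reaction the calculation gives a barrier of 33.1 kcal/mol. Against the card's middle eight tenths this barrier lies inside the span. The estimate stands 1.7 kcal/mol too low, which is about as large as the 1.6 kcal/mol that the card errs by on the mean. At the saddle point, for C1-C6 the card's middle eight tenths run from 2.09 Å to 2.16 Å, the card's estimate is 2.10 Å, the calculated length 2.11 Å.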